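Question: how high is the barrier of the step `FC(F)[CH2:6][OH:1].Clc1cccc([N:7]=[CH2:5])c1>>FC(F)[CH:6]=[O:1].Clc1cccc([NH:7][CH3:5])c1`, and what does that number depend on?

In the alcohol `[OH:1][CH2:6]C(F)F`, C6 carries O1, H6 and a difluoromethyl group, and O1 carries H1. In the imine `[CH2:5]=[N:7]c1cccc(Cl)c1`, C5 carries only hydrogens and is double-bonded to N7, and N7 carries an aryl ring with a chlorine meta to it. As drawn, H6 moves from C6 to C5 and H1 moves from O1 to N7: H6-C6 and O1-H1 break, while H6-C5 and H1-N7 form. C6-O1 rises to a double bond and C5-N7 drops to a single bond. The step drawn here, read from left to right, is an uncatalysed transfer of two hydrogens from an alcohol to an imine.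

From these structures the forecaster reasoned that the barrier should start from the demand that two hydrogens move at once. The forecaster reasoned that the difluoromethyl group would make H6 a poorer hydride donor and raise the barrier. The forecaster expected the open imine carbon and the aryl ring to make C5 a better hydride acceptor. N7 should stay basic enough to take H1. The forecaster judged these opposed pushes against each other to reach its barrier. Turning the alcohol into an aldehyde should cost energy, while saturating the imine should release energy. The forecaster argued that the difluoromethyl group would destabilise the aldehyde and that the aryl ring would stabilise the imine. The forecaster concluded that the step should end close to balance and slightly uphill.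

The setting, unless another is named: electronic energy, ωB97M-V/def2-TZVP//B3LYP-D3(BJ)/def2-SVP, the gas phase, with a barrier measured from the separated molecules. The calculation gives a 29.7 kcal/mol barrier at ωB97M-V/def2-TZVP//B3LYP-D3(BJ)/def2-SVP in the gas phase, in electronic energy, above the separated molecules. The blind forecast of 34.0 kcal/mol for the barrier in electronic energy above the separated molecules at ωB97M-V/def2-TZVP//B3LYP-D3(BJ)/def2-SVP in the gas phase turned out 4.3 kcal/mol too high.

The reactant end of the path is a starting point of its own, and counting from it yields a 35.6 kcal/mol barrier at ωB97M-V/def2-TZVP//B3LYP-D3(BJ)/def2-SVP in the gas phase, in electronic energy, above the complex of the two partners. Counted from the complex of the two partners the barrier in electronic energy at B3LYP-D3(BJ)/def2-SVP in the gas phase is 10.6 kcal/mol higher than counted from the separated molecules. Keep basis-set superposition in mind: with a double-zeta basis, partners that sit close use each other's basis functions, so the complex and the saddle point both come out a few kcal/mol too low relative to the separated molecules.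

Now the level of theory, with the structures held fixed. On the geometries optimised at B3LYP-D3(BJ)/def2-SVP, the saddle point's and those of the minima on both sides, the barrier in electronic energy above the separated molecules in the gas phase comes to 18.3 kcal/mol at B3LYP-D3(BJ)/def2-SVP, 23.9 kcal/mol at B3LYP-D3(BJ)/def2-TZVP, 21.7 kcal/mol at PBE0-D3(BJ)/def2-TZVP, 27.7 kcal/mol at ωB97X-D/def2-TZVP and 29.7 kcal/mol at ωB97M-V/def2-TZVP. The shifts against the level of the geometries come one by one. With B3LYP-D3(BJ)/def2-SVP as the reference, B3LYP-D3(BJ)/def2-TZVP//B3LYP-D3(BJ)/def2-SVP gives a barrier, counted from the separated molecules, that is 5.6 kcal/mol higher, in electronic energy in the gas phase. Next, with B3LYP-D3(BJ)/def2-SVP as the reference, PBE0-D3(BJ)/def2-TZVP//B3LYP-D3(BJ)/def2-SVP gives a barrier, counted from the separated molecules, that is 3.4 kcal/mol higher, in electronic energy in the gas phase. Then, with B3LYP-D3(BJ)/def2-SVP as the reference, ωB97X-D/def2-TZVP//B3LYP-D3(BJ)/def2-SVP gives a barrier, counted from the separated molecules, that is 9.4 kcal/mol higher, in electronic energy in the gas phase.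

Solvent comes at the end of this survey, as two continuum treatments of two media. Going from the gas phase to a conductor-like polarizable continuum model of acetonitrile at B3LYP-D3(BJ)/def2-SVP, in electronic energy, moves the barrier, counted from the separated molecules, by 0.8 kcal/mol: the two values count as about the same. Alongside it, going from the gas phase to the SMD (solvation model based on density) continuum model of acetonitrile at B3LYP-D3(BJ)/def2-SVP, in electronic energy, moves the barrier, counted from the separated molecules, by 0.0 kcal/mol: the two values count as about the same. For the second medium, going from the gas phase to a conductor-like polarizable continuum model of toluene at B3LYP-D3(BJ)/def2-SVP, in electronic energy, moves the barrier, counted from the separated molecules, by 0.6 kcal/mol: the two values count as about the same. Alongside that, going from the gas phase to the SMD (solvation model based on density) continuum model of toluene at B3LYP-D3(BJ)/def2-SVP, in electronic energy, moves the barrier, counted from the separated molecules, by 0.0 kcal/mol: the two values count as about the same.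

What remains is where the step leads. The blind forecast of 1.0 kcal/mol for the reaction energy in electronic energy between the separate, relaxed molecules of the two sides at ωB97M-V/def2-TZVP//B3LYP-D3(BJ)/def2-SVP in the gas phase turned out 4.6 kcal/mol too high. The step comes with a reaction energy of -3.6 kcal/mol at ωB97M-V/def2-TZVP//B3LYP-D3(BJ)/def2-SVP in the gas phase, in electronic energy, between the separate, relaxed molecules of the two sides. The path closes with a reaction energy of -3.7 kcal/mol at ωB97M-V/def2-TZVP//B3LYP-D3(BJ)/def2-SVP in the gas phase, in electronic energy, between the minima at the two ends of the path. The optimisation itself yields a reaction energy of -3.7 kcal/mol at B3LYP-D3(BJ)/def2-SVP in the gas phase, in electronic energy, between the minima at the two ends of the path.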